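Which bonds have to be made and broken, by atom label, can be read from the reaction as drawn: `Cl[c:1]1o[cH:8][cH:4][cH:3]1.O=C1C=CC(=O)[CH:2]=[C:6]1F>>O=C1C=CC(=O)[C@@H:2]2[C@H:8]3O[C@:1](Cl)([CH:3]=[CH:4]3)[C@:6]12F`. As drawn, from left to right, this step is a Diels-Alder reaction. Two bonds form, C1-C6 and C8-C2, and no pair of bonded atoms comes apart. C1-C6 joins the carbon bearing chlorine to the carbon bearing fluorine, and C8-C2 joins two carbons that each bear one hydrogen. On the left stands a chlorofuran, a five-membered ring of C1, C3, C4, C8 and one oxygen, drawn with double bonds at C1-C3 and C4-C8. C1 and C8 are the two ring carbons bonded to that oxygen. Beside it stands a fluorinated benzoquinone, a six-membered ring with two carbonyl groups; the reacting double bond is C6-C2, and each of its carbons is bonded to a carbonyl carbon. C1-C3, C4-C8 and C6-C2 each drop to a single bond, and C3-C4 rises to a double bond. On the right stands a single tricyclic molecule. Its new six-membered ring runs through C1, C3, C4, C8, C2 and C6, with the oxygen bridging C1 and C8, and the former quinone ring is fused to it at C6-C2. The product is drawn with a defined configuration at all four of C1, C2, C6 and C8. All energies are electronic energies in the gas phase; each reaction energy is taken between the separate, relaxed molecules of the two sides; the geometries come from B3LYP-D3(BJ)/def2-SVP and stay the same at both levels. For this step the calculation gives a reaction energy of -5.3 kcal/mol at M06-2X/def2-TZVP and of -10.5 kcal/mol at ωB97M-V/def2-TZVP; the shift is -5.2 kcal/mol. In this class, with 4,069 steps counted, the same change of level shifts the reaction energy by -2.7 kcal/mol in the median, by -4.1 kcal/mol to -1.8 kcal/mol in eight of ten; this step, one of those counted, lies under that span. Given a further step of the class, take 2.7 kcal/mol off its reaction energy at M06-2X/def2-TZVP to estimate the one at ωB97M-V/def2-TZVP, allowing 1.4 kcal/mol (how far the span above reaches from its median); what the margin covers is the shift's spread among the counted steps, not the error of either level. For this step the rule yields -5.3 kcal/mol less 2.7 kcal/mol, that is -8.0 kcal/mol, against -10.5 kcal/mol at ωB97M-V/def2-TZVP; the difference, 2.5 kcal/mol, is outside the margin.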